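Student: In this fragmentation of `NC(=O)CN1CC1`, where on the path does the transition state lie, and how high is the barrier?

Tutor: Begin with the drawing, `N[C:7](=[O:9])[CH2:1][N:6]1C[CH2:2]1>>N[C:7]([OH:9])=[CH2:1].C1[N:6]=[CH:2]1`. The carbonyl carbon C7 carries an amino group and the oxygen O9, and it is joined to the methylene carbon C1. C1 is bonded to N6, the nitrogen of a three-membered ring. C2 is one of the two ring carbons next to N6, and it bears the hydrogen H2. Counting O9, C7, C1, N6, C2 and H2 gives six atoms, and these make up the ring of the transition state. Going to the products `[CH2:1]=[C:7](N)[OH:9]` and `[CH:2]1=[N:6]C1`, O9-H2 forms, C2-H2 breaks and C1-N6 breaks. As drawn, N6-C2 rises to a double bond, C7-C1 rises to a double bond, and C7-O9 drops to a single bond.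

What would one expect from the structures alone? The forecaster pictured the electrons moving round the six-membered ring through one cyclic transition state with no intermediate, so it expected a path in a single stage. The forecaster judged both products to be poorer in stability than what they come from, and it reasoned that an endothermic step should place the transition state late. The forecaster reasoned that fragmentations of this type should already be costly, and it expected the unsaturated small ring of the product to add to the cost. On the sequence, the forecaster thought the lone pair on nitrogen could assist the hydrogen transfer directly, so it expected C2-H2 to stretch before C1-N6 gives way.

Now walk along the path. Two conventions come with it: unless something else is named, an energy here is an electronic energy at B3LYP-D3(BJ)/def2-SVP in the gas phase, and a barrier is counted from the minimum at the reactant end of the path; and by bond order is meant the Wiberg bond order in the IAO basis, by charge the IAO charge.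

Look at the start of the stretch, at where H2 stands between C2 and O9 and at the link from the chain to the ring: at 2% of the stretch of the path in which the bonds change the electronic energy at B3LYP-D3(BJ)/def2-SVP in the gas phase is 15.7 kcal/mol above the minimum at the reactant end of the path, with O9-H2 at 1.86 Å (bond order 0.04), C2-H2 at 1.08 Å (0.90), C1-N6 at 1.67 Å (0.92).

Next, ask where each of the three bonds passes its midpoint. The calculation gives that O9-H2 reaches half of its change at 59% of the stretch of the path in which the bonds change, and that C2-H2 reaches half of its change at 60% of that stretch. For the link between chain and ring, C1-N6 reaches half of its change at 60% of that stretch. On the sequence: the blind forecast that C2-H2 would change before C1-N6 along the path stays open: the calculation does not settle it.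

Where is the top? According to the calculation, the transition state lies at 67% of the stretch of the path in which the bonds change. On its position: the blind forecast that the transition state would be late holds: judged by how far the bond changes have come, the transition state is late.

How high is it? The calculation gives a barrier of 68.2 kcal/mol in electronic energy above the minimum at the reactant end of the path at B3LYP-D3(BJ)/def2-SVP in the gas phase. The second level, on the same geometry, gives a barrier of 74.6 kcal/mol in electronic energy above the minimum at the reactant end of the path at ωB97M-V/def2-TZVP//B3LYP-D3(BJ)/def2-SVP in the gas phase. On the height: the blind forecast of 48.0 kcal/mol for the barrier in electronic energy above the minimum at the reactant end of the path at B3LYP-D3(BJ)/def2-SVP in the gas phase came out 20.2 kcal/mol too low.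

Beyond the top, look at the same three distances once again, now close to the product end, where the two fragments are those of the drawing: at 99% of the stretch of the path in which the bonds change the electronic energy at B3LYP-D3(BJ)/def2-SVP in the gas phase is 61.9 kcal/mol above the minimum at the reactant end of the path, with O9-H2 at 0.99 Å (bond order 0.78), C2-H2 at 1.85 Å (0.07), C1-N6 at 2.38 Å (0.12).

That leaves the course of the path as a whole: the blind forecast that the path would run in one stage holds: along the path the bonds change in one stage.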